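The two partners are `N#CC[N:9]=[N+:7]=[N-:2]` and `CC/[CH:6]=[CH:4]/C`, and the product is `CC[C@@H:6]1[N:2]=[N:7][N:9](CC#N)[C@H:4]1C`. In the azide partner, three nitrogen atoms stand in a row. N9 carries a methylene group that bears a cyano group. N7 is the middle atom and is drawn with a positive formal charge. N2 is the open end and is drawn with a negative formal charge. In the alkene partner, C6 and C4 are joined by a double bond. C6 carries an ethyl group and one hydrogen, and C4 carries a methyl group and one hydrogen.

In the product, the ring holds the atoms C6, N2, N7, N9 and C4. Two bonds form: N9-C4 is a new bond, and N2-C6 is a new bond. C4-C6 and N9-N7 each drop to a single bond in the drawn product. The formal charges on N7 and N2 are gone in the drawn product, and each of the two ring carbons has become a stereocentre. The cyanomethyl group stays on N9, next to the carbon that bears the methyl group, while the ethyl group stands on the carbon bonded to N2. The reacting atoms form a ring of five atoms at the transition state.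

The structures leave several things open. Does the path pass through an intermediate? Where on the path does the transition state lie? How far has each of the two new bonds come at a given point? How high is the barrier?

Two conventions are needed for what comes next. For the description of bonding, by bond order is meant the Wiberg bond order in the IAO basis, by charge the IAO charge. For the energies, unless something else is named, an energy here is an electronic energy at B3LYP-D3(BJ)/def2-SVP in the gas phase, and a barrier is counted from the complex of the two partners.

On the course of the reaction as a whole, the path runs in one stage. The place to begin is the reactant end of the stretch, with the two contacts between nitrogen and carbon: at 1% of the stretch of the path in which the bonds change the electronic energy at B3LYP-D3(BJ)/def2-SVP in the gas phase is 9.5 kcal/mol above the complex of the two partners, with N9-C4 at 2.59 Å (bond order 0.05), N2-C6 at 2.59 Å (0.05).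

The next thing to locate is the top of the energy profile. In the calculation, the transition state comes at 41% of the stretch of the path in which the bonds change. As to its character, judged by how far the bond changes have come, the transition state is early.

Beyond the top, the same two contacts are the things to look at again, now with the energy beside them: at 51% of the stretch of the path in which the bonds change the electronic energy at B3LYP-D3(BJ)/def2-SVP in the gas phase is 16.5 kcal/mol above the complex of the two partners, with N9-C4 at 2.13 Å (bond order 0.39), N2-C6 at 2.02 Å (0.48).

How far along does each new bond reach the midpoint of its change? For the bond at the carbon that bears the ethyl group, N2-C6 is half changed at 51% of the stretch of the path in which the bonds change. For the bond at the carbon that bears the methyl group, N9-C4 is half changed at 58% of that stretch.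

There remains the height of the climb. The path itself yields a barrier in electronic energy above the complex of the two partners at B3LYP-D3(BJ)/def2-SVP in the gas phase that comes to 17.4 kcal/mol. A single-point evaluation on the same geometries gives a barrier in electronic energy above the complex of the two partners at ωB97M-V/def2-TZVP//B3LYP-D3(BJ)/def2-SVP in the gas phase that comes to 22.5 kcal/mol.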